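The bromine of `Br[c:4]1[cH:6][cH:5]o[cH:8]1` sits on C4, and C4 is bonded to C8, so one end of the ring's carbon chain has the bromine-bearing carbon as its neighbour. The other end, C5, has C6 beside it, and C6 carries a hydrogen. The ring oxygen links C5 and C8. In `c1coc([CH:7]=[O:2])n1`, C7 carries a hydrogen, O2 and the oxazole ring. The step as drawn is `Br[c:4]1[cH:6][cH:5]o[cH:8]1.c1coc([CH:7]=[O:2])n1>>Br[C:4]1=[CH:6][C@H:5]2O[C@@H:8]1[O:2][C@H:7]2c1ncco1`.

As drawn, from left to right, this step is a hetero-Diels-Alder reaction of a diene with a heterodienophile.

What changes in the drawing? C5-C7 and C8-O2 are the two new bonds. C7-O2, C5-C6 and C4-C8 each drop to a single bond, and C6-C4 rises to a double bond. The ring oxygen remains in the product as a bridge between C5 and C8. At the saddle point the reacting atoms form a ring of six atoms, and the shape is endo.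

The saddle point and the minima on both sides were optimised at B3LYP-D3(BJ)/def2-SVP, and every other level is a single point on those structures. How high is the barrier at the geometry's own level, and what does each other level give?

The setting, unless another is named: electronic energy, B3LYP-D3(BJ)/def2-SVP, the gas phase, with a barrier measured from the separated molecules. For the geometry's own level the calculation finds a barrier of 21.8 kcal/mol at B3LYP-D3(BJ)/def2-SVP in the gas phase, in electronic energy, above the separated molecules. The first single point carries a barrier of 29.1 kcal/mol at B3LYP/def2-SVP//B3LYP-D3(BJ)/def2-SVP in the gas phase, in electronic energy, above the separated molecules. The second comes to a barrier of 20.3 kcal/mol at B3LYP-D3(BJ)/6-31G(d)//B3LYP-D3(BJ)/def2-SVP in the gas phase, in electronic energy, above the separated molecules. Three levels remain, and they share a basis set. The third single point yields a barrier of 22.8 kcal/mol at M06-2X/def2-TZVP//B3LYP-D3(BJ)/def2-SVP in the gas phase, in electronic energy, above the separated molecules. The fourth gives a barrier of 19.5 kcal/mol at PBE0-D3(BJ)/def2-TZVP//B3LYP-D3(BJ)/def2-SVP in the gas phase, in electronic energy, above the separated molecules. The fifth has a barrier of 21.7 kcal/mol at ωB97M-V/def2-TZVP//B3LYP-D3(BJ)/def2-SVP in the gas phase, in electronic energy, above the separated molecules.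

What lies between the two sides of the step? The geometry's own level has a 5.0 kcal/mol reaction energy at B3LYP-D3(BJ)/def2-SVP in the gas phase, in electronic energy, between the separate, relaxed molecules of the two sides. The first single point yields a 12.0 kcal/mol reaction energy at B3LYP/def2-SVP//B3LYP-D3(BJ)/def2-SVP in the gas phase, in electronic energy, between the separate, relaxed molecules of the two sides, and the second a 2.6 kcal/mol reaction energy at B3LYP-D3(BJ)/6-31G(d)//B3LYP-D3(BJ)/def2-SVP in the gas phase, in electronic energy, between the separate, relaxed molecules of the two sides. The third comes to a 1.2 kcal/mol reaction energy at M06-2X/def2-TZVP//B3LYP-D3(BJ)/def2-SVP in the gas phase, in electronic energy, between the separate, relaxed molecules of the two sides. The fourth and fifth give a -0.8 kcal/mol reaction energy at PBE0-D3(BJ)/def2-TZVP//B3LYP-D3(BJ)/def2-SVP in the gas phase, in electronic energy, between the separate, relaxed molecules of the two sides and a -0.6 kcal/mol reaction energy at ωB97M-V/def2-TZVP//B3LYP-D3(BJ)/def2-SVP in the gas phase, in electronic energy, between the separate, relaxed molecules of the two sides.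

How far does each single point stand from the barrier at the geometry's own level? In the order used so far, set against B3LYP-D3(BJ)/def2-SVP, B3LYP/def2-SVP//B3LYP-D3(BJ)/def2-SVP raises the barrier, counted from the separated molecules, by 7.3 kcal/mol; both barriers are in electronic energy in the gas phase. Next, set against B3LYP-D3(BJ)/def2-SVP, B3LYP-D3(BJ)/6-31G(d)//B3LYP-D3(BJ)/def2-SVP lowers the barrier, counted from the separated molecules, by 1.5 kcal/mol; both barriers are in electronic energy in the gas phase. Among the three levels that share a basis set, set against B3LYP-D3(BJ)/def2-SVP, M06-2X/def2-TZVP//B3LYP-D3(BJ)/def2-SVP moves the barrier, counted from the separated molecules, by 1.0 kcal/mol: the two values count as about the same; both barriers are in electronic energy in the gas phase. Then, set against B3LYP-D3(BJ)/def2-SVP, PBE0-D3(BJ)/def2-TZVP//B3LYP-D3(BJ)/def2-SVP lowers the barrier, counted from the separated molecules, by 2.3 kcal/mol; both barriers are in electronic energy in the gas phase. Lastly, set against B3LYP-D3(BJ)/def2-SVP, ωB97M-V/def2-TZVP//B3LYP-D3(BJ)/def2-SVP moves the barrier, counted from the separated molecules, by 0.1 kcal/mol: the two values count as about the same; both barriers are in electronic energy in the gas phase.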